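The forecaster saw the drawings of reactant and product and the bonds that change; it saw no number from the calculation. Read it as you would any scheme on the page: `c1(-c2nc3c(ccc(n3)C)[c:8]([cH:2]2)[O:1][C:7](C)([CH:5]=[CH2:6])C)ccco1>>[CH2:6]([CH:5]=[C:7](C)C)[C@@H:2]1[C:8](c2c(N=C1c1ccco1)nc(cc2)C)=[O:1]`. On the left, C7 carries two methyl groups and a vinyl group made of C5 and C6, and it is tied through O1 to the ring carbon C8. Next to C8 sits C2, which bears a hydrogen. On the right, C6-C2 forms and C7-O1 breaks, and O1-C8 turns into a double bond, while C6-C5 and C8-C2 become single bonds. The chain now ends in an alkene at C7 with two methyl groups on it. Read left to right, the step is the Claisen rearrangement of an allyl aryl ether.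

The forecaster reasoned that the two methyl groups on C7 would weaken the carbon-oxygen bond and support allyl cation-like character there. It expected the electron-poor ring to make the oxygen a better leaving fragment. It thought the ring nitrogens would spread the aryloxide-like charge. The forecaster also judged that the furan conjugation should help C2 accept the new bond. The forecaster argued that the trisubstituted alkene in the product would help as well. It reasoned that the penalty for disturbing the ring should be reduced, since only one ring would be affected and the fused pyridine ring would stay intact. The forecaster concluded that these features would hold the barrier down.

For the geometry, the forecaster expected the tertiary centre to give a strongly stretched C7-O1 in the transition state. It expected C6-C2 to be long too, because it pictured bond breaking outrunning bond making and the ring carbon only weakly engaged.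

Behind both energies and geometries stands the neural network potential OrbMol v2. The zero is the minimum on the reactant side, in gas-phase electronic energy.

Now for the height of the step. The computation shows a 29.0 kcal/mol barrier, and the blind guess of 29.0 kcal/mol for the barrier is exactly the calculated value. The step as a whole has a reaction energy of -1.6 kcal/mol, from the first minimum to the last. The path was traced from one initial conformer.

Next, the bonds themselves. The bond orders are of Wiberg's kind, from GFN2-xTB. The bond that forms and the bond that breaks carry a bond order of 0.30 for C6-C2 at the transition state and a bond order of 0.28 for C7-O1. On the ring side stand a bond order of 1.25 for C8-C2 and a bond order of 1.44 for O1-C8. In the chain the same picture has a bond order of 1.37 for C5-C7 and a bond order of 1.53 for C6-C5.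

That leaves the distances. For the bond that breaks there is C7-O1 at 1.45 Å in the path's first minimum. Against that stands C7-O1 at 2.09 Å at the saddle point, and the guess of 2.50 Å for C7-O1 is 0.41 Å longer than the calculated value. The bond that forms comes with C6-C2 of length 1.57 Å in the path's last minimum. Set beside that is C6-C2 at 2.24 Å at the saddle, and the forecast of 2.45 Å for C6-C2 is 0.21 Å longer than the calculated value. The potential aims to copy ωB97M-V in def2-TZVPD. To match DFT on like steps, the energy of the saddle point was lowered by three tenths of a kcal/mol.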